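The forecaster could see the two drawn structures, the list of bonds that change and the setting of the calculation; it could see no length, no bond order, no charge and no energy. The reactant is `CO[C@H]1CO[C@H]1C`, with labels `C[O:8][C@H:4]1CO[C@H:3]1C`. It is a four-membered ring made of three carbons and one oxygen. C3 is bonded to the ring oxygen, a methyl group, H3 and C4. C4 is bonded to the methoxy oxygen O8, to a hydrogen of its own and to the ring methylene group. The product is `C[O:8][C@@:3]1(C)[CH2:4]CO1`. Set side by side, the two drawings show four changes: C3-H3 breaks, C4-H3 forms, O8-C4 breaks and O8-C3 forms. The four-membered ring stands in both drawings, and the reacting atoms C3, C4, H3 and O8 make a ring of four atoms at the transition state.

The forecaster pictured an exchange of two substituents between neighbouring carbons, in which both migrating groups would bridge the bond between C3 and C4 at once. The forecaster reasoned that no ionic or radical leaving group would help such an exchange. The forecaster argued that both migrating bonds would have to be partly broken at the same moment, and that the barrier should therefore be that of a thermal rearrangement of unactivated single bonds. In the forecaster's view the product should lie below the reactant, since C3 would carry two oxygens and a methyl group. The forecaster judged that this would pull the transition state toward the reactant, but that the bonds changing in concert over a bridge should keep it central. The hydrogen was expected to sit about equally distant from C3 and C4, which gave the forecaster its guess for C4-H3. The forecaster thought that the oxygen would bridge with less symmetry than the hydrogen, and that O8-C4 should be stretched accordingly.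

Bond orders (Wiberg, IAO basis) and IAO charges are ours, at B3LYP-D3(BJ)/def2-SVP on the geometries of the data set of Grambow, Pattanaik and Green, as is any energy named at that level. The saddle point and the energies at B97-D3/def2-mSVP are that set's own: electronic energies with zero-point energy in the gas phase, each side as the set optimised it. The set checked that the motion of the imaginary mode fits the bonds that change, and it reports no path followed down from the saddle point.

The geometry comes next. The calculation gives C4-H3 at 1.34 Å and O8-C3 at 2.51 Å and C3-H3 at 1.58 Å and O8-C4 at 2.01 Å at the transition state. For reference, the calculation gives C3-H3 measuring 1.10 Å in the reactant and O8-C4 measuring 1.41 Å. On the two breaking bonds: the bond order of C3-H3 at the transition state, 0.31, and that of O8-C4, 0.30, are about the same. On the two forming bonds: the bond order of C4-H3 at the transition state, 0.48, is larger than that of O8-C3, 0.13. How far has each bond come? For the breaking pair, C3-H3 has made 67% of its change in bond order at the transition state, and O8-C4 has made 70% of its change in bond order. For the forming pair, C4-H3 has made 50% of its change in bond order, and O8-C3 has made 12% of its change in bond order. For all of them, the four forming and breaking bonds have made 50% of their change in bond order on average, and the calculation gives a synchronicity of 0.75 at the transition state.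

The charges describe the same picture. On the methoxy oxygen the calculation gives a charge of -0.38 e on O8 in the reactant and a charge of -0.68 e on O8 at the transition state. On the carbon that receives it the calculation gives a charge of 0.11 e on C3 in the reactant and a charge of 0.34 e on C3 at the transition state.

Now the energies. The calculation gives an 84.9 kcal/mol barrier above the reactant. Between the two sides it gives a reaction energy that comes to -9.0 kcal/mol. For the way back it gives a 93.9 kcal/mol reverse barrier above the product.

The verdicts are taken item by item. On the forming bond to hydrogen: the blind forecast of 1.40 Å for C4-H3 at the transition state came out 0.06 Å too long, which counts as a hit. On the breaking bond to oxygen: the forecast of 1.95 Å for O8-C4 came out 0.06 Å too short, which counts as a hit. On the position of the saddle point: the blind forecast that the transition state would be central holds: this is a central transition state. On the height: the blind forecast of 55.0 kcal/mol for the barrier came out 29.9 kcal/mol too low.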